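Drawn out, the step is `COc1ccc([C:5]#[N+:8][N-:1]C)cc1.Br[C:9]#[CH:7]>>COc1ccc(-[c:5]2[n:8][n:1](C)[cH:7][c:9]2Br)cc1`. As drawn, from left to right, this step is a 1,3-dipolar cycloaddition of a nitrile imine to an alkyne.

The nitrile imine `C[N-:1][N+:8]#[C:5]c1ccc(OC)cc1` is a chain of three atoms: C5, N8 and N1. C5 carries a benzene ring, and that ring bears a methoxy group at the position opposite C5. A triple bond joins C5 to N8. N8 carries the formal positive charge and bears no group of its own. N1 is bonded to N8, carries the formal negative charge and bears a methyl group. The alkyne `[CH:7]#[C:9]Br` has just two carbon atoms, joined by the triple bond C9-C7. C9 bears the bromine atom, and C7 bears a hydrogen atom. Two bonds form, each joining an end of the chain to an end of the alkyne: C5-C9 and N1-C7. The product `COc1ccc(-[c:5]2[n:8][n:1](C)[cH:7][c:9]2Br)cc1` has a new five-membered ring, with the two nitrogen atoms side by side in it and formal charges on neither. In that ring, C5 bears the methoxyphenyl group and is bonded to the bromine-bearing C9, while N1 bears the methyl group and is bonded to C7, which bears the hydrogen atom. C5-N8 and C9-C7, both drawn triple on the left, are ring bonds on the right.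

Barriers from the complex of the two partners, in electronic energy, in the gas phase, on geometries optimised at B3LYP-D3(BJ)/def2-SVP. This step's barrier is 12.7 kcal/mol at B3LYP/def2-SVP and 10.6 kcal/mol at B3LYP-D3(BJ)/def2-SVP: it moves by -2.1 kcal/mol. Computed alike, 121 steps of its class show a median move of -1.9 kcal/mol; between -2.8 kcal/mol and 0.0 kcal/mol fall eight of ten moves: this step lies inside that span. On a next step computed alike the B3LYP/def2-SVP barrier and the class's median together estimate the barrier that B3LYP-D3(BJ)/def2-SVP would give, allowance 1.9 kcal/mol: in eight of ten cases or more a counted step stayed within the allowance. If nothing is added, this step's barrier at B3LYP/def2-SVP is 2.1 kcal/mol off the one at B3LYP-D3(BJ)/def2-SVP; the median puts the sum at 10.8 kcal/mol, a distance of 0.2 kcal/mol: within the allowance. This step is one of the 121 steps counted.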